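I start with what is drawn. One partner is `CC(=O)[CH:8]=[N+:9]=[N-:2]`. Its carbon C8 bears an acetyl group and a hydrogen, and it is joined to N9, which carries the formal positive charge. N2 sits at the end with the formal negative charge. The other partner is `[CH:1]#[C:7]B(OC)OC`. Its C7 bears a boron atom with two methoxy groups, and C1 bears only a hydrogen. The product is `COB(OC)[C:7]1=[CH:1][N:2]=[N:9][C@@H:8]1C(C)=O`. So C8-C7 forms and N2-C1 forms, and a ring closes. The reacting atoms make a ring of five at the saddle point, with the acetyl carbonyl group s-trans to the reacting C8-N9 double bond.

How high is the climb? The forecaster reasoned that the acetyl group pulls electron density out of the dipole and would make it a reluctant nucleophile. It reasoned that the methoxy groups donate into the empty orbital on boron and would soften the alkyne as an acceptor. The forecaster concluded that the match between the partners would be only moderate. For the reaction energy, the forecaster argued that two weak pi bonds would be traded for two sigma bonds and a conjugated ring. It expected a strongly negative value.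

Now I need a convention: barriers are counted from the complex of the two partners; unless something else is named they are given in electronic energy, in the gas phase, at ωB97M-V/def2-TZVP//B3LYP-D3(BJ)/def2-SVP. With that fixed, I get a 22.9 kcal/mol barrier in electronic energy above the complex of the two partners at ωB97M-V/def2-TZVP//B3LYP-D3(BJ)/def2-SVP in the gas phase. On the climb, the blind forecast of 18.0 kcal/mol for the barrier in electronic energy above the complex of the two partners at ωB97M-V/def2-TZVP//B3LYP-D3(BJ)/def2-SVP in the gas phase came out 4.9 kcal/mol too low. The far end of the path lies at a -39.0 kcal/mol reaction energy in electronic energy between the minima at the two ends of the path at ωB97M-V/def2-TZVP//B3LYP-D3(BJ)/def2-SVP in the gas phase. The blind forecast of -45.0 kcal/mol for the reaction energy in electronic energy between the minima at the two ends of the path at ωB97M-V/def2-TZVP//B3LYP-D3(BJ)/def2-SVP in the gas phase came out 6.0 kcal/mol too low.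

Next I change the kind of energy, one at a time. Zero-point energy is the vibrational energy that a molecule keeps even in its lowest state. Adding it, I find a 22.8 kcal/mol barrier in electronic energy with zero-point energy above the complex of the two partners at ωB97M-V/def2-TZVP//B3LYP-D3(BJ)/def2-SVP in the gas phase. The thermal terms then lead to a 22.0 kcal/mol barrier in enthalpy above the complex of the two partners at ωB97M-V/def2-TZVP//B3LYP-D3(BJ)/def2-SVP in the gas phase. Beside it I write down a 24.3 kcal/mol barrier in free energy (harmonic, 1 atm) above the complex of the two partners at ωB97M-V/def2-TZVP//B3LYP-D3(BJ)/def2-SVP in the gas phase. In terms of the step between kinds, going from electronic energy to free energy (harmonic, 1 atm) at B3LYP-D3(BJ)/def2-SVP in the gas phase raises the barrier, counted from the complex of the two partners, by 1.5 kcal/mol.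

Then I change the level and leave the geometries alone: keeping the structures of the saddle point and of the minima on both sides as B3LYP-D3(BJ)/def2-SVP gave them, the barrier in electronic energy above the complex of the two partners in the gas phase is 20.9 kcal/mol at B3LYP-D3(BJ)/def2-SVP, 23.9 kcal/mol at ωB97X-D/6-311+G(d,p), 23.3 kcal/mol at ωB97X-D/def2-SVP and 22.9 kcal/mol at ωB97M-V/def2-TZVP. Against the geometry's own level, set against B3LYP-D3(BJ)/def2-SVP, ωB97X-D/6-311+G(d,p)//B3LYP-D3(BJ)/def2-SVP raises the barrier, counted from the complex of the two partners, by 3.0 kcal/mol, both in electronic energy in the gas phase. For the other basis, set against B3LYP-D3(BJ)/def2-SVP, ωB97X-D/def2-SVP//B3LYP-D3(BJ)/def2-SVP raises the barrier, counted from the complex of the two partners, by 2.4 kcal/mol, both in electronic energy in the gas phase.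

I go back to the free energy for the soft vibrations and the standard state, and the calculation leaves me with a 23.9 kcal/mol barrier in free energy (low modes after Grimme, 1 M) above the complex of the two partners at ωB97M-V/def2-TZVP//B3LYP-D3(BJ)/def2-SVP in the gas phase.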